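`[Pd+:4](<-[P:8](C(C)(C)C)(c1ccccc1-c1ccccc1)C(C)(C)C)([c:2]1c2c([NH:5]C)ncnc2n(COCCO)c1)<-[OH:7][B-:6]([c:1]1ccc(cc1)F)([OH:3])O>>[Pd:4]([c:1]1ccc(cc1)F)([c:2]1cn(COCCO)c2ncnc([NH:5]C)c12)(<-[OH:7][B:6](O)[OH:3])<-[P:8](c1ccccc1-c1ccccc1)(C(C)(C)C)C(C)(C)C`

Start at the fluorine and walk across the fluorophenyl ring to C1. At the start C1 is bound to B6 and already reaches the fourth site on Pd4. B6 also holds hydroxyl groups, and O7 among them gives both electrons to Pd4. Pd4 also holds C2, which lies in a pyrrole ring fused to a pyrimidine ring; a methylamino group carrying H5 stands on the pyrimidine ring, and a hydroxyethoxymethyl chain sits on the pyrrole nitrogen. What fills the remaining site? Pd4 carries biphenylyl di-tert-butylphosphine through P8. And what is going on here? What happens here is the transmetalation of an aryl boronate to palladium. C1 leaves B6 for Pd4. OrbMol v2 (a neural network potential) supplied both geometries and energies.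

The forecaster, shown only the drawing, read palladium as a cationic centre already touched by C1 opposite P8, and judged that much of the reorganisation had been paid for before the step began. The step therefore looked like a slide of C1 from boron onto palladium, guided by the ring of Pd4, O7, B6 and C1. The electron-rich borate and the only mildly deactivated fluoroaryl group suggested a ready migration to the electrophilic metal, with boron turning from tetrahedral to trigonal and O7 staying on as a weak donor. Stretching the carbon-boron bond and seating the aryl group opposite the hindered phosphine argued for a low barrier, though not a negligible one. The collapse of charge separation in the gas phase and the new palladium-carbon bond argued for a strongly downhill step, held back by a pair of strong donors ending up adjacent, a weakly held boric acid and the loss of the initial contact. That exothermicity pointed to a fairly early saddle point, with the forming bond only slightly longer than its final value and the breaking bond moderately stretched.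

The potential imitates ωB97M-V/def2-TZVPD. How far has C1 travelled at the top of the barrier? Pd4-C1 comes to 2.12 Å at the top of the barrier, against 2.32 Å in the starting form and 2.03 Å in the final form. C1-B6 is 1.65 Å in the starting form and 2.00 Å at the top of the barrier. The guess of 2.20 Å for the forming bond at the transition state was 0.08 Å too long, and for the breaking bond at the saddle point the guess was 1.85 Å, 0.15 Å too short. The sum of the three oxygen-boron-oxygen angles at B6 moves from 329° through 343° at the top of the barrier to 360°. The angle C2-Pd4-C1 reads 89° at the top of the barrier, against 99° in the starting form and 85° in the final form. The angle C2-Pd4-O7 passes from 165° through 165° at the top of the barrier to 172°. At the top of the barrier the four atoms on Pd4 pair off, C1 across from P8 and O7 across from C2. Pd4-C2 is 1.97 Å in the starting form, 1.98 Å at the top of the barrier and 1.98 Å in the final form. At the top of the barrier Pd4-P8 reads 2.38 Å; it is 2.31 Å in the starting form and 2.46 Å in the final form. What happens to the methylamino group? H5···O3 is 2.1 Å in the starting form, 2.2 Å at the top of the barrier and 4.9 Å in the final form.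

The zero is the starting form, in gas-phase electronic energy. The step passes over a 10.7 kcal/mol barrier. The barrier is that of a single initial conformer. The guess for the barrier, 9.0 kcal/mol, came out 1.7 kcal/mol too low. The end lies 4.9 kcal/mol below the start. For end minus start the guess was -15.0 kcal/mol, 10.1 kcal/mol too low. That leaves a return barrier of 15.6 kcal/mol. No further arrangement of the groups round palladium was computed.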